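`CC(C)/[CH:4]=[S+:6]/[O-:8].C/[CH:2]=[CH:3]\C(F)(F)F`

Both reactions start from the same molecule, `CC(C)/[CH:4]=[S+:6]/[O-:8]`, in which C4 carries an isopropyl group and is double-bonded to S6, and S6 bears O8. The partner differs in one group. In each partner C2 carries a methyl group, while C3 carries a trifluoromethyl group in `C/[CH:2]=[CH:3]\C(F)(F)F` and a 3-furyl group in `C/[CH:2]=[CH:3]\c1ccoc1`. Two bonds form, C4-C2 and O8-C3, and a five-membered ring closes, with S6 and O8 still bonded to each other inside it. The varied group therefore sits directly on C3, an atom that gains a bond, and next to C2, the other alkene carbon that gains one. Nothing else differs in the drawn structures.

By how much does this exchange alter the barrier? And what happens at the transition state, in the charges on C3 and O8 and in the way the two new bonds share the change? What follows is electronic energy at ωB97M-V/def2-TZVP on geometries from B3LYP-D3(BJ)/def2-SVP in the gas phase wherever nothing else is named, with each barrier counted from the separated molecules. Going from the trifluoromethyl member to the 3-furyl member lowers the barrier in electronic energy above the separated molecules at ωB97M-V/def2-TZVP//B3LYP-D3(BJ)/def2-SVP in the gas phase by 1.4 kcal/mol, from 21.8 kcal/mol to 20.4 kcal/mol. The barrier pair has a second reading: the barrier in electronic energy above the separated molecules at B3LYP-D3(BJ)/def2-SVP in the gas phase for the trifluoromethyl member, 9.4 kcal/mol, and that for the 3-furyl member, 8.8 kcal/mol, are about the same.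

By bond order is meant the Wiberg bond order in the IAO basis, by charge the IAO charge, at B3LYP-D3(BJ)/def2-SVP. In both members the reacting atoms form a ring of five atoms at the transition state, exo as computed. Where on the path does that point lie? The transition state is early in both members.

The bond that reaches the varied carbon is O8-C3, and its carbon end is the place to look at once. The charge on C3 at the transition state of the 3-furyl member, -0.07 e, is more positive than that at the transition state of the trifluoromethyl member, -0.12 e. How do the two new bonds stand to each other? C4-C2 is further along than O8-C3 at the transition state of the 3-furyl member. How evenly do they change across the pair? The synchronicity at the transition state of the 3-furyl member, 0.73, is smaller than that at the transition state of the trifluoromethyl member, 0.90. As for the rest of the transition state, the two members are about the same in the mean share of their change in bond order that the two forming bonds have made, the charge on C4 and the charge on C2, all at the transition state. At the end of the step the ring is in place, and the reaction energy in electronic energy between the separate, relaxed molecules of the two sides at ωB97M-V/def2-TZVP//B3LYP-D3(BJ)/def2-SVP in the gas phase for the trifluoromethyl member, -34.3 kcal/mol, and that for the 3-furyl member, -34.2 kcal/mol, are about the same.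

One atom of the reacting set remains, the oxygen end of O8-C3. In the calculation, the charge on O8 at the transition state of the 3-furyl member, -0.74 e, is more negative than that at the transition state of the trifluoromethyl member, -0.69 e. Does the charge on O8 at the transition state go along with the barrier here?

In this pair the lower barrier in electronic energy above the separated molecules at ωB97M-V/def2-TZVP//B3LYP-D3(BJ)/def2-SVP in the gas phase goes with the more negative charge on O8 at the transition state.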